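A: Take `N#Cc1ccc([C:8](=O)[O:6][N-:9][C:5](=O)[CH3:7])cc1`. N9 carries the negative charge and has two neighbours. One is C5, a carbonyl carbon that also bears the methyl carbon C7. The other is O6, itself bonded to a second carbonyl carbon, C8. C8 bears a benzene ring, and that ring has a cyano group on the carbon opposite the one joined to C8.

B: What does that anion do?

A: As drawn, the step is `N#Cc1ccc([C:8](=O)[O:6][N-:9][C:5](=O)[CH3:7])cc1>>O=[C:5]=[N:9][CH3:7].N#Cc1ccc([C:8](=O)[O-:6])cc1`. One bond forms, C7-N9, and two break, C7-C5 and N9-O6. The methyl carbon ends up on N9. C5-N9 rises to a double bond. C5 and N9 stay bonded in `CN=C=O`, and O6 stays on C8 in `N#Cc1ccc(C(=O)[O-])cc1`.

B: Is that common to every member?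

A: Yes, the reacting atoms carry the same labels and the same changes throughout. The reactants of the other three are `COc1ccc([C:8](=O)[O:6][N-:9][C:5]([CH3:7])=O)cc1`, `[CH3:7][C:5](=O)[N-:9][O:6][C:8](=O)c1ccc(F)cc1` and `[CH3:7][C:5](=O)[N-:9][O:6][C:8](=O)c1ccc(Cl)cc1`. Each keeps the acetyl end on N9, the oxygen O6 and the carbonyl carbon C8. What differs is the group on C8, and within that group, only the substituent on the ring carbon opposite C8.

B: How close does that substituent come to the reacting atoms?

A: It is bonded to none of them. The whole ring stands between it and C8, and O6 lies one bond beyond C8. C5, C7 and N9 lie further out on the other side of O6.

B: Can the four be sorted by what is drawn?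

A: Two carry a single halogen atom on the ring, fluorine in the 4-fluorophenyl member and chlorine in the 4-chlorophenyl member. The other two carry a group of several atoms, attached through carbon in the 4-cyanophenyl member and through oxygen in the 4-methoxyphenyl member. So four different atoms sit on that ring carbon.

B: Then two things are open. How high is the barrier in each member, and what else changes from member to member along with it?

A: What follows is electronic energy at ωB97M-V/def2-TZVP on geometries from B3LYP-D3(BJ)/ma-def2-SVP (with p functions on hydrogen) in a conductor-like polarizable continuum model of water wherever nothing else is named, with each barrier counted from the reactant at its lowest located minimum; the geometries were optimised in that medium too.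

B: Start with the two members that carry several atoms. How high are they?

A: For these two, the barrier in electronic energy above the reactant at its lowest located minimum at ωB97M-V/def2-TZVP//B3LYP-D3(BJ)/ma-def2-SVP (with p functions on hydrogen) in a conductor-like polarizable continuum model of water for the 4-cyanophenyl member, 27.8 kcal/mol, is lower than that for the 4-methoxyphenyl member, 29.7 kcal/mol.

B: And the two halogen members?

A: Here the barrier in electronic energy above the reactant at its lowest located minimum at ωB97M-V/def2-TZVP//B3LYP-D3(BJ)/ma-def2-SVP (with p functions on hydrogen) in a conductor-like polarizable continuum model of water for the 4-fluorophenyl member, 29.0 kcal/mol, and that for the 4-chlorophenyl member, 28.7 kcal/mol, are about the same.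

B: How wide is the spread across all four?

A: The calculation finds a range of 1.9 kcal/mol between the lowest and the highest value of the barrier in electronic energy above the reactant at its lowest located minimum at ωB97M-V/def2-TZVP//B3LYP-D3(BJ)/ma-def2-SVP (with p functions on hydrogen) in a conductor-like polarizable continuum model of water in the series.

B: Now one other quantity at a time. What is the reaction energy of each member?

A: The cyano group comes with a reaction energy for the 4-cyanophenyl member of -28.1 kcal/mol in electronic energy between the separate, relaxed molecules of the two sides at ωB97M-V/def2-TZVP//B3LYP-D3(BJ)/ma-def2-SVP (with p functions on hydrogen) in a conductor-like polarizable continuum model of water. Beside it stands a reaction energy for the 4-methoxyphenyl member of -25.7 kcal/mol in electronic energy between the separate, relaxed molecules of the two sides at ωB97M-V/def2-TZVP//B3LYP-D3(BJ)/ma-def2-SVP (with p functions on hydrogen) in a conductor-like polarizable continuum model of water. Fluorine on the ring brings a reaction energy for the 4-fluorophenyl member of -26.6 kcal/mol in electronic energy between the separate, relaxed molecules of the two sides at ωB97M-V/def2-TZVP//B3LYP-D3(BJ)/ma-def2-SVP (with p functions on hydrogen) in a conductor-like polarizable continuum model of water. With chlorine there, the computed value is a reaction energy for the 4-chlorophenyl member of -27.0 kcal/mol in electronic energy between the separate, relaxed molecules of the two sides at ωB97M-V/def2-TZVP//B3LYP-D3(BJ)/ma-def2-SVP (with p functions on hydrogen) in a conductor-like polarizable continuum model of water.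

B: Let us go to the saddle point itself. What do you mean when you speak of a bond's progress there?

A: By bond order is meant the Wiberg bond order in the IAO basis, at B3LYP-D3(BJ)/ma-def2-SVP (with p functions on hydrogen).

B: Where on the way does the transition state stand, and which of the three bonds has come furthest?

A: The transition state is central in all four members. Take the 4-cyanophenyl member: N9-O6 has covered 75% of the way to its product bond order at the transition state of the 4-cyanophenyl member; C7-N9 has covered 33% of the way to its product bond order; C7-C5 has covered 40% of the way to its product bond order. For the ranking, at the transition state of the 4-cyanophenyl member, C7-N9 is less advanced than N9-O6, and N9-O6 is further along than C7-C5 at the transition state of the 4-cyanophenyl member.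

B: Does the breaking of N9-O6 vary across the series?

A: N9-O6 has covered 76% of the way to its product bond order at the transition state of the 4-methoxyphenyl member, and N9-O6 has covered 75% of the way to its product bond order at the transition state of the 4-fluorophenyl member. Beside these, N9-O6 has covered 75% of the way to its product bond order at the transition state of the 4-chlorophenyl member.

B: What about the distance itself?

A: The optimised structures have an N9-O6 distance of 2.18 Å at the transition state of the 4-cyanophenyl member and an N9-O6 distance of 2.20 Å at the transition state of the 4-methoxyphenyl member. The halogen members show an N9-O6 distance of 2.19 Å at the transition state of the 4-fluorophenyl member and an N9-O6 distance of 2.19 Å at the transition state of the 4-chlorophenyl member.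

B: Last quantity: how evenly do the bonds change in each member?

A: The two members with several atoms on the ring have a synchronicity of 0.74 at the transition state of the 4-cyanophenyl member and a synchronicity of 0.75 at the transition state of the 4-methoxyphenyl member. The halogen pair has a synchronicity of 0.74 at the transition state of the 4-fluorophenyl member and a synchronicity of 0.74 at the transition state of the 4-chlorophenyl member.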